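`CC(C)(C)[C:6]1=[C:1](Cl)[CH2:7][N:2]=[N:3][CH2:9]1`

Two groups stand on the ring double bond of the reactant: a tert-butyl group on C6 and a chlorine atom on C1. C7 and C9, the two ring carbons bonded to nitrogen, are methylene carbons with hydrogens as their only substituents. The step as drawn is `CC(C)(C)[C:6]1=[C:1](Cl)[CH2:7][N:2]=[N:3][CH2:9]1>>CC(C)(C)[C:6]([C:1](Cl)=[CH2:7])=[CH2:9].[N:2]#[N:3]`. As drawn, from left to right, this step is a retro-Diels-Alder loss of dinitrogen from a 3,6-dihydropyridazine to a diene. The reactant, `CC(C)(C)[C:6]1=[C:1](Cl)[CH2:7][N:2]=[N:3][CH2:9]1`, is a six-membered ring with two adjacent nitrogen atoms, N2 and N3, joined by a double bond. The product side holds two molecules. One is `[CH2:7]=[C:1](Cl)[C:6](=[CH2:9])C(C)(C)C`, an open chain of four carbons in the sequence C7, C1, C6, C9. The other is `[N:2]#[N:3]`, dinitrogen, made up of N2 and N3. The two bonds C7-N2 and C9-N3 break. No pair of atoms that stands unbonded on the reactant side becomes bonded on the product side, and the remaining changes are changes of bond order between atoms already joined. C7-C1 rises to a double bond. C6-C9 rises to a double bond. C1-C6 drops to a single bond. N3-N2, a double bond in the ring, is a triple bond in dinitrogen. For both reaction energies the reactant side's energy is taken off the product side's: a difference between the separate, relaxed molecules of the two sides; energies, geometries and harmonic frequencies alike come from B3LYP-D3(BJ)/def2-SVP, gas phase; the class is one in which one molecule becomes two; 298.15 K, every species an ideal gas at 1 atm. This step's reaction energy: -29.8 kcal/mol in electronic energy, -45.0 kcal/mol in free energy; the correction is -15.2 kcal/mol. By itself the entropy term is -12.5 kcal/mol: each of the two products has translation and rotation of its own, where the one reactant had a single share; beside the entropy term stands -2.7 kcal/mol of zero-point energy and thermal enthalpy. Taking every class together, over 8,144 computed steps in which one molecule becomes two, none larger than 24 non-hydrogen atoms, the correction has a median of -15.1 kcal/mol, and four in five lie between -17.1 kcal/mol and -13.3 kcal/mol; where no class is known, take 15.1 kcal/mol off the electronic reaction energy and keep a margin of 2.0 kcal/mol. That margin comes from the steps counted, most of which lose a small molecule, and does not hold for every class: many steps that split a molecule take off about 18 kcal/mol. The 345 steps counted for this class have their median correction at -14.8 kcal/mol, and four in five of the corrections lie between -15.4 kcal/mol and -14.1 kcal/mol; this step's own correction lies inside that range. The reaction energy in free energy of a further step of this class is estimated by its electronic reaction energy less 14.8 kcal/mol, the margin being 0.7 kcal/mol, as far as that range reaches from the median; a margin here is on the correction alone, not on the reaction energy's own accuracy. Worked on this step, the rule by the count of molecules gives -44.9 kcal/mol; computed: -45.0 kcal/mol; 0.1 kcal/mol apart, inside the count's margin of 2.0 kcal/mol. The class's rule on this step: -29.8 kcal/mol less 14.8 kcal/mol gives -44.6 kcal/mol, 0.4 kcal/mol from the computed -45.0 kcal/mol, inside the class's margin of 0.7 kcal/mol; here the coarser rule comes nearer. With the geometries unchanged, a better level, ωB97M-V/def2-TZVP, gives this step an electronic reaction energy of -36.0 kcal/mol.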